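How high is the barrier for the step `Fc1ccc(/[N:5]=[CH:9]/[C:1]2=[C:8]([CH3:4])CCC2)cc1>>Fc1ccc([NH:5]/[CH:9]=[C:1]2/CCC[C:8]2=[CH2:4])cc1`, and what does its transition state look like?

Let us begin where a forecaster began, with the structures and nothing else. The forecaster pictured the double bonds of the chain shifting in one event as H4 moved from C4 to N5.

Before following that thought further, read the drawing slowly, atom by atom. C4 is a methyl carbon attached to C8. C8 is double-bonded to C1, and both of these atoms belong to a five-membered ring. C1 also carries C9, and C9 is double-bonded to N5. N5 in turn carries an aryl ring with a fluorine atom on it. Now look across the arrow. H4-N5 forms and H4-C4 breaks. C4-C8 rises to a double bond, which gives a methylene end on the ring. C1-C9 rises to a double bond as well. C8-C1 drops to a single bond, and C9-N5 drops to a single bond.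

The step drawn here, read from left to right, is a [1,5] sigmatropic shift of hydrogen from a methyl group, cis to the imine carbon and facing the lone pair of nitrogen, to the nitrogen of a 1-azadiene, giving a dienamine.

Now return to the forecaster and the question of height. The forecaster mistook the methyl group, which is in fact allylic, for an unactivated one, and so reasoned that a strong carbon-hydrogen bond would have to stretch before the new bond to nitrogen had matured. It thought that the chain would also have to bend to bring C4 near N5. The forecaster expected the rigid five-membered ring to hold C4 reasonably close to the chain. It reasoned that nitrogen should help a little as the acceptor, since the forming bond would be polar.

Next came the position of the transition state on the path. The forecaster judged that the product should lie close in energy to the starting imine, perhaps slightly above it. It concluded that the transition state should stand near the middle of the path. The forecaster pictured H4 roughly midway between its two partners, with the bond to C4 stretched and the bond to N5 a little shorter.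

With those expectations laid out, we can go through the calculation one question at a time, beginning with the energies. Unless something else is named, barriers are counted from the minimum at the reactant end of the path and given in electronic energy, in the gas phase, at ωB97M-V/def2-TZVP//B3LYP-D3(BJ)/def2-SVP. For your question about height, the calculation arrives at a barrier of 30.4 kcal/mol in electronic energy above the minimum at the reactant end of the path at ωB97M-V/def2-TZVP//B3LYP-D3(BJ)/def2-SVP in the gas phase. The blind forecast of 34.0 kcal/mol for the barrier in electronic energy above the minimum at the reactant end of the path at ωB97M-V/def2-TZVP//B3LYP-D3(BJ)/def2-SVP in the gas phase lies 3.6 kcal/mol over the calculated value. The two ends of the path are related by a reaction energy that comes to 4.8 kcal/mol in electronic energy between the minima at the two ends of the path at ωB97M-V/def2-TZVP//B3LYP-D3(BJ)/def2-SVP in the gas phase.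

Now look at the hydrogen itself, taking its two partners in turn. On the carbon side, the optimised structures have H4-C4 measuring 1.10 Å at the reactant end of the path and H4-C4 measuring 1.40 Å at the transition state. The forecast of 1.38 Å for H4-C4 is 0.02 Å shorter than the calculated value and counts as a hit. On the nitrogen side, the calculation shows H4-N5 measuring 1.01 Å at the product end of the path and H4-N5 measuring 1.33 Å at the transition state. The forecast of 1.35 Å for H4-N5 is 0.02 Å longer than the calculated value and counts as a hit.

The saddle point carries a single imaginary frequency of 1832i cm-1. Of the stretching of the two forming and breaking bonds in the imaginary mode, H4-N5 makes up 53%.

That leaves the look of the transition state, and for this we need one convention: by bond order is meant the Wiberg bond order in the IAO basis, by charge the IAO charge, at B3LYP-D3(BJ)/def2-SVP. Along the chain, the saddle point has C4-C8 with a bond order of 1.34 at the transition state and C1-C9 with a bond order of 1.35. The other two bonds of the chain appear as C8-C1 with a bond order of 1.40 and C9-N5 with a bond order of 1.47. Back at the hydrogen, H4-N5 stands at 49% of its change in bond order, and H4-C4 stands at 53% of its change in bond order. The two forming and breaking bonds have made 51% of their change in bond order on average. As for where the saddle point stands on the path, the blind forecast that the transition state would be central holds: the saddle point is central.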